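The question: for the step `N#Cc1ccc([C:6]2=[CH:9][C@@H:2]3[CH:10]=[CH:11][C@H:3]2[CH2:8][CH2:1]3)cc1>>N#Cc1ccc(-[c:6]2[cH:9][cH:2][cH:10][cH:11][cH:3]2)cc1.[CH2:8]=[CH2:1]`, which bonds change, how long are the breaking bonds at the transition state, where does that transition state lie, and how high is the barrier?

The forecaster thought of a cage that would throw off its bridge and leave a benzene ring carrying the cyanophenyl group. As drawn, from left to right, this step is a retro-Diels-Alder loss of an alkene from a bicyclooctadiene to an arene.

The drawing sets the frame of the answer. In `N#Cc1ccc([C:6]2=[CH:9][C@@H:2]3[CH:10]=[CH:11][C@H:3]2[CH2:8][CH2:1]3)cc1` a six-membered ring runs through C6, C9, C2, C10, C11 and C3, with one double bond between C6 and C9 and another between C10 and C11. The cyanophenyl group stands on C6. The atoms C2 and C3 lie opposite each other in that ring and are linked by a bridge of two carbons: C2 is joined to C1, and C3 is joined to C8. Two bonds break, C2-C1 and C3-C8, and C8-C1 rises to a double bond. The six ring carbons end up in the benzene ring of `N#Cc1ccc(-c2ccccc2)cc1`, and the bridge leaves as `C=C`.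

For the barrier, the forecaster reasoned that the transition state would have to stretch two strong carbon-carbon single bonds at once. The bridge would still be held in the cage during that stretching. The new benzene ring should help only in part, since it was expected to appear mainly after the transition state.

For the lengths, the forecaster pictured partial allylic radical character on C3 and mistakenly took it to spread through C6 onto the cyanophenyl ring, though C6 is the middle carbon of that allyl unit and the spread is to C9 instead. It reasoned, also mistakenly, that C2 would be allylic only toward C10 and C11, when C2 is in fact allylic toward C9 and C6 as well. That supposed difference, it argued, should make C3-C8 somewhat more advanced in breaking than C2-C1. The forecaster concluded that C3-C8 would be somewhat longer than C2-C1 at the transition state.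

For the position, the reaction should be clearly exergonic, yet large bond stretching should be needed before the benzene ring could form. The forecaster concluded that the transition state would be central.

Now the calculation, beginning with the geometry. The path starts from a structure with C2-C1 measuring 1.57 Å at the reactant end of the path and C3-C8 measuring 1.57 Å. The saddle point has C2-C1 measuring 2.12 Å at the transition state. The forecast of 2.20 Å for C2-C1 is 0.08 Å longer than the calculated value and counts as a hit. The opposite bond comes out with C3-C8 measuring 2.08 Å. The forecast of 2.28 Å for C3-C8 is 0.20 Å longer than the calculated value. C2-C1 at the transition state, 2.12 Å, is longer than C3-C8, 2.08 Å.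

The electrons come next. The bond orders are of Wiberg's kind, in the IAO basis and the charges are IAO charges, at B3LYP-D3(BJ)/def2-SVP. The bond order of C2-C1 at the transition state, 0.46, and that of C3-C8, 0.49, are about the same. The bridge, C8-C1, shows a C8-C1 bond order of 1.43 at the transition state. Around the ring the saddle point carries a C2-C9 bond order of 1.22, a C2-C10 bond order of 1.21 and a C6-C3 bond order of 1.17. The same ring holds a C3-C11 bond order of 1.21, next to a C9-C6 bond order of 1.58 and a C11-C10 bond order of 1.67.

The charges on the four atoms of the breaking bonds are the next item. On the bridge, the path goes from -0.23 e on C8 at the reactant end of the path to -0.27 e on C8 at the transition state, and the partner atom goes from -0.23 e on C1 at the reactant end of the path to -0.27 e on C1 at the transition state. At the ring end of one breaking bond the values are -0.11 e on C2 at the reactant end of the path and -0.10 e on C2 at the transition state. At the ring end of the other they are -0.11 e on C3 at the reactant end of the path and -0.10 e on C3 at the transition state.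

What remains of the geometric question is the shape of the path and the place of the saddle point on it. The path has a single stage. How far have the breaking bonds come at that point? C2-C1 has made 52% of its change in bond order at the transition state, and C3-C8 has made 49% of its change in bond order. The two breaking bonds have made 51% of their change in bond order on average. The calculation assigns the step a synchronicity of 0.97 at the transition state. C2-C1 and C3-C8 are about equally far along at the transition state. The blind forecast that the transition state would be central holds: this is a central transition state.

The energy closes the answer. What follows is free energy (low modes after Grimme, 1 M) at ωB97M-V/def2-TZVP on geometries from B3LYP-D3(BJ)/def2-SVP in the gas phase wherever nothing else is named, with each barrier counted from the minimum at the reactant end of the path. The step as drawn carries a -7.5 kcal/mol reaction energy in free energy (low modes after Grimme, 1 M) between the minima at the two ends of the path at ωB97M-V/def2-TZVP//B3LYP-D3(BJ)/def2-SVP in the gas phase. Reaching the saddle point takes a barrier in free energy (low modes after Grimme, 1 M) above the minimum at the reactant end of the path at ωB97M-V/def2-TZVP//B3LYP-D3(BJ)/def2-SVP in the gas phase that comes to 32.6 kcal/mol. The blind forecast of 37.0 kcal/mol for the barrier in free energy (low modes after Grimme, 1 M) above the minimum at the reactant end of the path at ωB97M-V/def2-TZVP//B3LYP-D3(BJ)/def2-SVP in the gas phase lies 4.4 kcal/mol over the calculated value.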